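`CC(C)[C:4]#[N+:8][O-:9].OC[C:6]#[CH:5]>>CC(C)[c:4]1[n:8][o:9][c:6](CO)[cH:5]1`

`CC(C)[C:4]#[N+:8][O-:9].CO[C:6]#[CH:5]>>CO[c:6]1[o:9][n:8][c:4](C(C)C)[cH:5]1`

The two reactions drawn here belong to one class: read from left to right, each is a 1,3-dipolar cycloaddition of a nitrile oxide to an alkyne.

Same in both: one partner is the nitrile oxide with an isopropyl group on C4, drawn with a C4-N8 triple bond, a formal plus charge on N8 and a formal minus charge on O9. The other partner is a terminal alkyne, with a hydrogen on C5, a substituent on C6, and a C5-C6 triple bond. Two bonds form, C4-C5 and O9-C6, and no bond is drawn as breaking. This closes a five-membered ring of C4, C5, C6, O9 and N8, in which C4-N8 and C5-C6 are no longer drawn as triple bonds.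

The one change is the group on C6. The hydroxymethyl member has a methylene carbon bonded to C6, with a hydroxyl group on that carbon. The methoxy member has an oxygen bonded directly to C6, with a methyl group on that oxygen. In each case the group stands on an atom that gains a bond. The products are isoxazoles with the isopropyl group on C4 and a hydrogen on C5. On C6, right next to ring atom O9, the hydroxymethyl member's product carries the hydroxymethyl group and the methoxy member's product the methoxy group.

No structure is optimised anew for either level: the geometries are those of B3LYP-D3(BJ)/def2-SVP; both members' barriers are counted from the separated molecules; the numbers compared are electronic energies in the gas phase; a gap is called only where it is larger than 1.0 kcal/mol.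

The barriers at B3LYP-D3(BJ)/def2-SVP are 4.9 kcal/mol for the hydroxymethyl member and 7.8 kcal/mol for the methoxy member; the gap is 2.9 kcal/mol, and the lower barrier is the hydroxymethyl member's.

The hydroxymethyl member's barrier stands at 10.7 kcal/mol and the methoxy member's at 13.2 kcal/mol at ωB97M-V/def2-TZVP, a gap of 2.5 kcal/mol with the hydroxymethyl member as the lower.

The barriers move by +5.8 kcal/mol for the hydroxymethyl member and by +5.4 kcal/mol for the methoxy member between B3LYP-D3(BJ)/def2-SVP and ωB97M-V/def2-TZVP; the gap, the methoxy member's barrier less the hydroxymethyl member's, goes from +2.9 kcal/mol to +2.5 kcal/mol: a move of 0.4 kcal/mol.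

Taking the counted pairs of the class together, 342 pairs of 234 reactions, barriers move by 4.2 kcal/mol in the median, gaps by 0.3 kcal/mol, each taken without its sign; in eight of ten pairs the gap moves by 0.9 kcal/mol at most; 180 of the pairs have a gap that is called at B3LYP-D3(BJ)/def2-SVP: at ωB97M-V/def2-TZVP the order is kept in 155 of these, turned round in none and too close to call in 25; this pair is one of those counted.

As for a further pair of this class, the gap at B3LYP-D3(BJ)/def2-SVP carries over to ωB97M-V/def2-TZVP as it is, within 0.9 kcal/mol in eight cases of ten; a barrier by itself moves by 4.2 kcal/mol in the median, at least twice as far as a gap (0.3 kcal/mol); these numbers are on the change of level alone, not on how true either level is.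

With 0.4 kcal/mol, the move of this pair's gap lies within the allowance of 0.9 kcal/mol; and the order stands: the lower barrier is the hydroxymethyl member's at B3LYP-D3(BJ)/def2-SVP and at ωB97M-V/def2-TZVP.

How often such an estimate holds was counted on some computed cases of the class; for further cases it may hold less often.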